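In `[CH:6]#[N+:7][S-:4].C1C[C:1](=[O:3])C1>>C1C[C:1]2(C1)[CH:6]=[N:7][S:4][O:3]2`, two bonds have to be made, C6-C1 and S4-O3. As drawn, from left to right, this step is a 1,3-dipolar cycloaddition of a nitrile sulfide to a carbonyl group. This way round is one of two ways in which these two partners could add; calculation alone does not settle which way such partners take in an experiment. The nitrile sulfide `[CH:6]#[N+:7][S-:4]` is a chain of three heavy atoms: C6 bears one hydrogen and a triple bond to N7, N7 carries a formal positive charge, and S4 at the other end carries a formal negative charge. Its partner `[O:3]=[C:1]1CCC1` is cyclobutanone, a ketone in a four-membered carbon ring. C1 is the carbonyl carbon, double-bonded to O3, and it bears no substituent outside the ring. On the product side stands `[CH:6]1=[N:7][S:4][O:3][C:1]12CCC2`, one molecule with a five-membered ring and a four-membered ring that share one carbon atom. That shared spiro atom is C1. The new ring runs C1, C6, N7, S4, O3 and back to C1. C6-N7 drops to a double bond, and C1-O3 drops to a single bond. No bond is gone altogether. The formal charges on N7 and S4 are gone on the product side. A single level serves throughout, B3LYP-D3(BJ)/def2-SVP in the gas phase, for geometries and harmonic frequencies too; a reaction energy here is the product side's energy less the reactant side's, taken between the separate, relaxed molecules of the two sides; in this class two molecules become one; each species counts as an ideal gas at 1 atm, 298.15 K. The correction of this step is +15.7 kcal/mol: its reaction energy is -15.1 kcal/mol in electronic energy and 0.6 kcal/mol in free energy. The entropy term alone comes to +12.9 kcal/mol: the product is one molecule where two moved and turned freely, and that motion is now vibration; the rest of the correction, +2.8 kcal/mol, is zero-point energy and thermal enthalpy. Taking every class together, over 22,021 computed steps in which two molecules become one, none larger than 28 non-hydrogen atoms, the corrections centre on a median of +18.1 kcal/mol, with four in five between +16.1 kcal/mol and +19.7 kcal/mol; for a step whose class is not counted, that gives: electronic reaction energy plus 18.1 kcal/mol, margin 2.0 kcal/mol. The margin is too narrow for some kinds of joining, though, whose correction is only about 15 kcal/mol. Narrowed to this class (63 counted steps) the median correction is +17.1 kcal/mol and four in five fall between +15.7 kcal/mol and +18.1 kcal/mol; this step lies at the lower end of that range. Knowing the class sharpens the estimate: add 17.1 kcal/mol to the electronic reaction energy of a further step to reach the one in free energy, margin 1.4 kcal/mol (how far that range reaches from its median); the two margins come from how far the corrections scatter; the error of the level itself is in neither. For this step the coarser estimate is 3.0 kcal/mol, the computed value 0.6 kcal/mol: 2.4 kcal/mol away, outside the coarser rule's margin of 2.0 kcal/mol. The class's rule on this step: -15.1 kcal/mol plus 17.1 kcal/mol gives 2.0 kcal/mol, 1.4 kcal/mol from the computed 0.6 kcal/mol, inside the class's margin of 1.4 kcal/mol; the nearer estimate is the class's. On the same geometries the more reliable ωB97M-V/def2-TZVP gives this step an electronic reaction energy of -25.1 kcal/mol. In free energy that makes -9.4 kcal/mol, which is downhill, not uphill.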